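`O=[N+]([O-])[C@H:4]1[CH2:2][C:9](c2ccccc2)=[N:5]1`

The bonds that have to change are C2-C4, C2-C9, N5-C4 and C9-N5, and they stand labelled in `O=[N+]([O-])[C@H:4]1[CH2:2][C:9](c2ccccc2)=[N:5]1>>O=[N+]([O-])/[CH:4]=[N:5]\[C:9](c1ccccc1)=[CH2:2]`. The reactant carries a four-membered ring of C4, C2, C9 and N5, with the nitro group on C4 and the phenyl group on C9. C2-C4 breaks, and the ring opens to a chain. C2-C9 rises to a double bond, N5-C4 rises to a double bond, and C9-N5 drops to a single bond. As drawn, from left to right, this step is a four-electron ring opening of a 1-azetine.

How high is the saddle point between these two structures? How many numbers can be quoted for that one saddle point, and where does each of them lie? What follows is electronic energy at ωB97M-V/def2-TZVP on geometries from B3LYP-D3(BJ)/def2-SVP in the gas phase wherever nothing else is named, with each barrier counted from the reactant at its lowest located minimum. On that convention the calculation finds a barrier in electronic energy above the reactant at its lowest located minimum at ωB97M-V/def2-TZVP//B3LYP-D3(BJ)/def2-SVP in the gas phase that comes to 39.4 kcal/mol.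

Zero-point energy is the next term, and the step then has a barrier in electronic energy with zero-point energy above the reactant at its lowest located minimum at ωB97M-V/def2-TZVP//B3LYP-D3(BJ)/def2-SVP in the gas phase that comes to 37.5 kcal/mol. As a shift, going from electronic energy to electronic energy with zero-point energy at B3LYP-D3(BJ)/def2-SVP in the gas phase lowers the barrier, counted from the reactant at its lowest located minimum, by 1.9 kcal/mol. The enthalpy of activation is the difference in enthalpy between the transition state and the reactant, each taken with its thermal motion at the chosen temperature. For this step the calculation arrives at a barrier in enthalpy above the reactant at its lowest located minimum at ωB97M-V/def2-TZVP//B3LYP-D3(BJ)/def2-SVP in the gas phase that comes to 37.4 kcal/mol. Put as a shift, going from electronic energy to enthalpy at B3LYP-D3(BJ)/def2-SVP in the gas phase lowers the barrier, counted from the reactant at its lowest located minimum, by 2.0 kcal/mol. Free energy comes next, and the saddle point now stands at a barrier in free energy (harmonic, 1 atm) above the reactant at its lowest located minimum at ωB97M-V/def2-TZVP//B3LYP-D3(BJ)/def2-SVP in the gas phase that comes to 38.1 kcal/mol. In the same manner, going from electronic energy to free energy (harmonic, 1 atm) at B3LYP-D3(BJ)/def2-SVP in the gas phase lowers the barrier, counted from the reactant at its lowest located minimum, by 1.3 kcal/mol. The treatment of the low modes brings a barrier in free energy (low modes after Grimme, 1 atm) above the reactant at its lowest located minimum at ωB97M-V/def2-TZVP//B3LYP-D3(BJ)/def2-SVP in the gas phase that comes to 37.8 kcal/mol. Its shift is a separate figure: going from electronic energy to free energy (low modes after Grimme, 1 atm) at B3LYP-D3(BJ)/def2-SVP in the gas phase lowers the barrier, counted from the reactant at its lowest located minimum, by 1.6 kcal/mol. The standard state comes at the end of this passage. The harmonic treatment then yields a barrier in free energy (harmonic, 1 M) above the reactant at its lowest located minimum at ωB97M-V/def2-TZVP//B3LYP-D3(BJ)/def2-SVP in the gas phase that comes to 38.1 kcal/mol, and the treatment of the low modes yields a barrier in free energy (low modes after Grimme, 1 M) above the reactant at its lowest located minimum at ωB97M-V/def2-TZVP//B3LYP-D3(BJ)/def2-SVP in the gas phase that comes to 37.8 kcal/mol.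

Now the geometries stay as they are, and the level is what varies. Side by side, on the geometries optimised at B3LYP-D3(BJ)/def2-SVP, the saddle point's and those of the minima on both sides, the barrier in electronic energy above the reactant at its lowest located minimum in the gas phase comes to 35.1 kcal/mol at B3LYP-D3(BJ)/def2-SVP, 36.9 kcal/mol at B3LYP/6-31G(d), 38.6 kcal/mol at PBE0-D3(BJ)/def2-SVP, 41.4 kcal/mol at ωB97X-D/def2-SVP and 39.4 kcal/mol at ωB97M-V/def2-TZVP. Each level can also be set against the level of the geometries. To begin, in electronic energy in the gas phase, the change from B3LYP-D3(BJ)/def2-SVP to B3LYP/6-31G(d)//B3LYP-D3(BJ)/def2-SVP raises the barrier, counted from the reactant at its lowest located minimum, by 1.8 kcal/mol. Next, in electronic energy in the gas phase, the change from B3LYP-D3(BJ)/def2-SVP to PBE0-D3(BJ)/def2-SVP//B3LYP-D3(BJ)/def2-SVP raises the barrier, counted from the reactant at its lowest located minimum, by 3.5 kcal/mol. Finally, in electronic energy in the gas phase, the change from B3LYP-D3(BJ)/def2-SVP to ωB97X-D/def2-SVP//B3LYP-D3(BJ)/def2-SVP raises the barrier, counted from the reactant at its lowest located minimum, by 6.3 kcal/mol.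

The chain `C=C(/N=C\[N+](=O)[O-])c1ccccc1` is where the step leads. The step carries a 7.9 kcal/mol reaction energy in electronic energy between the minima at the two ends of the path at ωB97M-V/def2-TZVP//B3LYP-D3(BJ)/def2-SVP in the gas phase. The same step carries a 3.6 kcal/mol reaction energy in electronic energy between the minima at the two ends of the path at B3LYP-D3(BJ)/def2-SVP in the gas phase.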